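In `CC(C)(OC(F)(F)F)[C:1]#[CH:2].Cl[B:3](Cl)[Cl:9]>>CC(C)(OC(F)(F)F)/[C:1](=[CH:2]/[Cl:9])[B:3](Cl)Cl` the bonds to be made are C1-B3 and C2-Cl9, and the bond to be broken is B3-Cl9. As drawn, from left to right, this step is a haloboration of an alkyne, boron and the halogen adding to one side over four centres. The alkyne `[CH:2]#[C:1]C(C)(C)OC(F)(F)F` is terminal: its triple bond lies between C1 and C2, and C2 carries one hydrogen. C1 carries a carbon that holds two methyl groups and an oxygen, and that oxygen bears a trifluoromethyl group. The partner `Cl[B:3](Cl)[Cl:9]` is boron trichloride, a neutral molecule in which B3 is bonded to three chlorine atoms, Cl9 among them, and to nothing else. The two alkyne carbons thus differ as drawn: C1 is the internal end and C2 the terminal end. Boron goes to the internal end and chlorine to the terminal end. The product `CC(C)(OC(F)(F)F)/[C:1](=[CH:2]/[Cl:9])[B:3](Cl)Cl` is an alkene with a double bond between C1 and C2. C1 now bears a dichloroboryl group through B3, which keeps two chlorine atoms, and C2 bears Cl9 and its hydrogen, with Cl9 drawn cis to B3. Geometries from B3LYP-D3(BJ)/def2-SVP; on them electronic energies in the gas phase, barriers from the separated molecules. From B3LYP-D3(BJ)/def2-SVP to ωB97M-V/def2-TZVP this step's barrier goes from 12.6 kcal/mol to 17.5 kcal/mol: by +4.9 kcal/mol. For that change the class's median is +4.2 kcal/mol over 53 steps computed alike; eight of ten lie between +2.6 kcal/mol and +4.9 kcal/mol; this step lies at the upper edge of that span. For a next step computed alike expect the barrier at ωB97M-V/def2-TZVP within 1.6 kcal/mol of its barrier at B3LYP-D3(BJ)/def2-SVP plus the class's median: of the steps counted, eight of ten or more bear that out. Taken as it is, this step's barrier at B3LYP-D3(BJ)/def2-SVP misses the one at ωB97M-V/def2-TZVP by 4.9 kcal/mol; the class's median added gives a sum of 16.8 kcal/mol, 0.7 kcal/mol away: within the allowance. The 53 steps counted include this step.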